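Which groups sit on the reacting atoms? Take the drawing: `NC(=O)/[C:1]([CH:4]=[CH2:10])=[CH:5]/[CH:8]=[CH:7]\[CH3:6]>>NC(=O)[C:1](=[CH:4]/[CH3:10])/[CH:5]=[CH:8]\[CH:7]=[CH2:6]`. C6 is the methyl carbon at one end of the chain, it is bonded to C7, and it carries H6. C10 is the methylene end of the vinyl group, and it is bonded to C4. C4 is bonded to C1, and C1 bears the amide group.

What must change? As drawn, H6-C6 breaks and H6-C10 forms. C6-C7, C8-C5 and C1-C4 each rises to a double bond, while C7-C8, C5-C1 and C4-C10 each drops to a single bond. As drawn, from left to right, this step is a [1,7]-sigmatropic hydrogen shift.

What would you expect from these structures alone? The forecaster pictured the chain curling with the hydrogen bridging C6 and C10. It reasoned that the cis central double bond should bring the two ends close. The forecaster judged that the amide group would extend conjugation in the transition state and change the picture only slightly. For the two sides, the forecaster reasoned that the cross-conjugated reactant should be the less stable one, and that the linear conjugation of the product would favour it, but this contrast in conjugation is mistaken, since both are linear trienes with the amide group cross-conjugated at C1.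

Now, how high is the climb? Energies are given in electronic energy at ωB97M-V/def2-TZVP//B3LYP-D3(BJ)/def2-SVP in the gas phase, unless something else is named, and a barrier is counted from the reactant at its lowest located minimum. The calculation gives a barrier of 27.3 kcal/mol in electronic energy above the reactant at its lowest located minimum at ωB97M-V/def2-TZVP//B3LYP-D3(BJ)/def2-SVP in the gas phase. The blind forecast of 24.0 kcal/mol for the barrier in electronic energy above the reactant at its lowest located minimum at ωB97M-V/def2-TZVP//B3LYP-D3(BJ)/def2-SVP in the gas phase came out 3.3 kcal/mol too low.

Is that the only number you can quote for this saddle point? Take the next kind of energy, and you find a barrier of 25.0 kcal/mol in electronic energy with zero-point energy above the reactant at its lowest located minimum at ωB97M-V/def2-TZVP//B3LYP-D3(BJ)/def2-SVP in the gas phase. The enthalpy of activation is the difference in enthalpy between the saddle point and the reactant, which is electronic energy plus zero-point and thermal energy, with the pressure-volume term. For this step you get a barrier of 23.9 kcal/mol in enthalpy above the reactant at its lowest located minimum at ωB97M-V/def2-TZVP//B3LYP-D3(BJ)/def2-SVP in the gas phase.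

And free energy? Its harmonic form gives a barrier of 26.8 kcal/mol in free energy (harmonic, 1 atm) above the reactant at its lowest located minimum at ωB97M-V/def2-TZVP//B3LYP-D3(BJ)/def2-SVP in the gas phase. Change the standard state and you read a barrier of 26.8 kcal/mol in free energy (harmonic, 1 M) above the reactant at its lowest located minimum at ωB97M-V/def2-TZVP//B3LYP-D3(BJ)/def2-SVP in the gas phase. Treat the low modes after Grimme and you reach a barrier of 26.4 kcal/mol in free energy (low modes after Grimme, 1 atm) above the reactant at its lowest located minimum at ωB97M-V/def2-TZVP//B3LYP-D3(BJ)/def2-SVP in the gas phase. Pair that treatment with the other standard state and you arrive at a barrier of 26.4 kcal/mol in free energy (low modes after Grimme, 1 M) above the reactant at its lowest located minimum at ωB97M-V/def2-TZVP//B3LYP-D3(BJ)/def2-SVP in the gas phase.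

Where does the step lead? The path ends with a reaction energy in electronic energy between the minima at the two ends of the path at ωB97M-V/def2-TZVP//B3LYP-D3(BJ)/def2-SVP in the gas phase that comes to -2.7 kcal/mol. You also meet a reaction energy in electronic energy between the minima at the two ends of the path at B3LYP-D3(BJ)/def2-SVP in the gas phase that comes to -2.4 kcal/mol. Then comes a reaction energy in electronic energy between the separate, relaxed molecules of the two sides at ωB97M-V/def2-TZVP//B3LYP-D3(BJ)/def2-SVP in the gas phase that comes to -1.8 kcal/mol. The blind forecast of -4.0 kcal/mol for the reaction energy in electronic energy between the separate, relaxed molecules of the two sides at ωB97M-V/def2-TZVP//B3LYP-D3(BJ)/def2-SVP in the gas phase came out 2.2 kcal/mol too low.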